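Look at the step on the board with me: `C[N+:7](=[CH2:6])[N-:5]C(=O)C(F)(F)F.COC[CH:1]=[CH2:8]>>COC[C@@H:1]1[CH2:6][N:7](C)[N:5](C(=O)C(F)(F)F)[CH2:8]1`. The forecaster reasoned that the trifluoroacetyl group on N5 would pull electron density out of the dipole. It reasoned that the dipole would be electron-poor and that the alkene would act as the donor.

Let us name what you are looking at. As drawn, from left to right, this step is a 1,3-dipolar cycloaddition of an azomethine imine to an alkene. Partner A is `[CH2:6]=[N+:7](C)[N-:5]C(=O)C(F)(F)F`, which bears N5, C6 and N7, and partner B is `[CH2:8]=[CH:1]COC`, which bears C1 and C8.

What would you make of the other side of the drawing? The forecaster judged the alkene to be essentially unactivated, since the methoxymethyl group on C1 would donate only weakly through its saturated carbon. The negative end of the dipole should be heavily delocalized into the amide, and no strong match of polarity should help. The forecaster concluded that the barrier would be that of an ordinary pairing of an acylated dipole with a plain alkene.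

And the geometry? The forecaster reasoned that the carbon end C6 would be the electrophilic site. N5 should bond reluctantly, with its electrons delocalized and the trifluoroacetyl group beside it. The substituent on C1 should push back a little, and that should keep C6-C1 from being very short. The forecaster assumed fairly normal distances for the two forming bonds. Two new sigma bonds made from a pi bond and a dipole should release energy, and the forecaster concluded that the transition state would be central.

Now you leave the drawing and open the calculation. What kind of path do you find? The path runs in one stage, and its saddle point carries a single imaginary frequency of 285i cm-1. The structure under study is the exo transition state.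

Ask about the carbon-carbon contact. The optimised structure has C6-C1 measuring 2.23 Å at the transition state. The forecast of 2.25 Å for C6-C1 turned out 0.02 Å too long, which counts as a hit. Turn to the other new bond. The same structure has N5-C8 measuring 2.31 Å. The forecast of 2.45 Å for N5-C8 turned out 0.14 Å too long, which counts as a hit.

How long are these bonds once the ring is closed? The path ends with C6-C1 measuring 1.54 Å at the product end of the path and N5-C8 measuring 1.48 Å. The imaginary mode has its say on the same pair. C6-C1 makes up 76% of the stretching of the two forming bonds in the imaginary mode, and N5-C8 makes up 24% of the stretching of the two forming bonds in the imaginary mode.

Now for the energies, and first the ground rules: the level is ωB97M-V/def2-TZVP//B3LYP-D3(BJ)/def2-SVP in the gas phase, the energies are given in electronic energy and a barrier is counted from the separated molecules, unless something else is named. For the step as a whole, the calculation gives a -47.3 kcal/mol reaction energy at ωB97M-V/def2-TZVP//B3LYP-D3(BJ)/def2-SVP in the gas phase, in electronic energy, between the separate, relaxed molecules of the two sides.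

What does it cost to bring the two partners into shape, and what do they pay back? The 14.4 kcal/mol of electronic energy to distort partner A, the 6.3 kcal/mol of electronic energy to distort partner B and the electronic interaction energy of -15.7 kcal/mol between them add up to the barrier of 5.0 kcal/mol in electronic energy above the separated molecules at B3LYP-D3(BJ)/def2-SVP in the gas phase. That figure is one of several for the same saddle point, and you should see them side by side. Keeping the structures of the saddle point and of the minima on both sides as B3LYP-D3(BJ)/def2-SVP gave them, the barrier in electronic energy above the separated molecules in the gas phase is 5.0 kcal/mol at B3LYP-D3(BJ)/def2-SVP, 9.2 kcal/mol at B3LYP-D3(BJ)/def2-TZVP, 9.3 kcal/mol at M06-2X/6-311+G(d,p), 9.6 kcal/mol at ωB97X-D/6-311+G(d,p) and 11.1 kcal/mol at ωB97M-V/def2-TZVP. The blind forecast of 18.0 kcal/mol for the barrier in electronic energy above the separated molecules at ωB97M-V/def2-TZVP//B3LYP-D3(BJ)/def2-SVP in the gas phase turned out 6.9 kcal/mol too high.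

Now the frontier orbitals of the two partners, which you can compare pair against pair. The gap from the HOMO of partner A to the LUMO of partner B at B3LYP-D3(BJ)/def2-SVP, 6.7 eV, is larger than the gap from the HOMO of partner B to the LUMO of partner A at B3LYP-D3(BJ)/def2-SVP, 4.7 eV.

One last question remains, and it needs a convention of its own. By bond order is meant the Wiberg bond order in the IAO basis, by charge the IAO charge, at B3LYP-D3(BJ)/def2-SVP. With that settled, how far have the bonds come at the saddle point? The two new ones show C6-C1 with a bond order of 0.33 at the transition state and N5-C8 with a bond order of 0.26. The two old ones show C6-N7 with a bond order of 1.42 and C1-C8 with a bond order of 1.58. Put the new pair on one scale: the two forming bonds have made 29% of their change in bond order on average.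

Where on the path does this saddle point stand? The blind forecast that the transition state would be central does not hold: this is an early transition state.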